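An indazole, a thiadiazole and a dichlorophenyl ring make up this molecule: `[NH:2]([C:5](=[O:4])[c:1]1[n:7]n(Cc2c(cc(Cl)cc2)Cl)c2c1cccc2)[c:3]1snnc1`. A methylene bridge joins the dichlorophenyl ring to the indazole nitrogen bonded to N7. C1 of the indazole carries the carbonyl carbon C5, which bears O4 and N2, and N2 holds H2 and C3 of the thiadiazole. The moving part is C5-N2. The motion is a turn about the carbon-nitrogen bond of an N-aryl amide. At the outset C3 stands on the side of O4, and at the finish H2 does. Energies and coordinates were produced by a neural network potential, OrbMol v2.

The forecaster began from the ordinary secondary amide and judged the form at the outset especially favoured, with H2 in a hydrogen-bonded contact to the ring nitrogen N7 and the sulfur beside C3 sitting near O4 in an attractive contact that held the unit flat. Turning about C5-N2 was taken to break conjugation between the nitrogen lone pair and the carbonyl. That cost was placed below the one in a simple alkyl amide, as the electron-poor thiadiazole already pulled on the lone pair and the indazole fed some density into the carbonyl. Loss of the hydrogen bond and the sulfur-oxygen contact on the way up was then added to the figure for a plain aryl amide. For the finish, with H2 beside O4 and the thiadiazole pushed against the indazole side, the forecaster saw lost contacts, crowding and a ring turned somewhat out of plane, partly offset if sulfur found N7 after the carbonyl-indazole bond adjusted. At the top, C5-N2 was pictured as losing its partial double-bond character and stretching, yet stopping a little short of a full single bond, as the nitrogen stayed attached to unsaturated carbons.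

Numbers mean gas-phase electronic energy, measured from the starting form. The path passes over a saddle point 16.9 kcal/mol above the start. The path was traced from one starting conformer. The guess of 17.0 kcal/mol for the barrier was 0.1 kcal/mol too high. The end lies 7.5 kcal/mol above the start, which leaves a return barrier of 9.4 kcal/mol. The guess for end minus start, 6.0 kcal/mol, ended up 1.5 kcal/mol too low.

At the top C5-N2 is 1.45 Å; it is 1.37 Å at the outset and 1.38 Å at the finish. The guess for the axis at the saddle point, 1.43 Å, was 0.02 Å too short. The total of the bond angles around N2 reads about 340° at the top, against 360° at the outset and 358° at the finish. At the top both groups on N2 lean away from O4, one on each face of the carbonyl plane. Just one of the two paths over the top was followed. Two torsions follow the turn. At the outset the dihedral angle O4-C5-N2-H2 is about 180°, at the top 117°, at the finish about 5°. The torsion O4-C5-N2-C3 reads -113° at the top, against about 0° at the outset and about -160° at the finish, and N2-C3 turns as well on the way. H2···N7 is 2.3 Å at the outset, 2.8 Å at the top and 3.8 Å at the finish. The tilt about C5-C1, counted from flat, goes from about 0° at the outset to about 5° at the top and to about 35° at the finish. Two further readings concern the carbonyl and its link to the indazole. At the outset C5-O4 is 1.22 Å, at the top 1.20 Å, at the finish 1.21 Å. C5-C1 stands at 1.47 Å at the top, against 1.47 Å at the outset and 1.48 Å at the finish. The potential was trained to match ωB97M-V with def2-TZVPD.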